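`C[n:9]1[n:2][n:6][c:7](-c2ccc(-c3ccoc3)cc2)[n:1]1`

Two bonds have to break here, C7-N6 and N9-N2, and none has to be made: `C[n:9]1[n:2][n:6][c:7](-c2ccc(-c3ccoc3)cc2)[n:1]1>>C[N-:9][N+:1]#[C:7]c1ccc(-c2ccoc2)cc1.[N:2]#[N:6]`. I read the drawing before anything else. The reactant holds a five-membered ring with four nitrogens and one carbon. The methyl group stands on N9 and the aryl group stands on C7. N1 links C7 to N9, while N2 and N6 form the other bridge between the same two atoms. I cut both bonds. N2 and N6 leave the ring together as one small molecule, drawn with a triple bond. What remains is an open chain: the methyl group on N9, N9 on N1, N1 on C7, and C7 on the aryl group. C7 and N1 are now drawn with a triple bond, N9 carries a negative charge and N1 a positive one. The step drawn here, read from left to right, is a loss of dinitrogen from a 2,5-disubstituted tetrazole to a nitrile imine.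

That gives me three questions. How high is the saddle point of this step? How far does that number move if I keep the geometries and change only the method? And where does the path end, measured from the ring? I take them in that order, and I need an energy now. Here are the terms: what follows is electronic energy at ωB97M-V/def2-TZVP on geometries from B3LYP-D3(BJ)/def2-SVP in the gas phase wherever nothing else is named, with each barrier counted from the reactant at its lowest located minimum. For the saddle point, the calculation arrives at a barrier in electronic energy above the reactant at its lowest located minimum at ωB97M-V/def2-TZVP//B3LYP-D3(BJ)/def2-SVP in the gas phase that comes to 51.8 kcal/mol.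

Now the second question. Side by side, the barrier in electronic energy above the reactant at its lowest located minimum in the gas phase, always with the saddle point and the minima on both sides as optimised at B3LYP-D3(BJ)/def2-SVP, comes to 44.0 kcal/mol at B3LYP-D3(BJ)/def2-SVP, 50.3 kcal/mol at M06-2X/6-311+G(d,p), 55.5 kcal/mol at ωB97X-D/def2-SVP, 52.0 kcal/mol at ωB97X-D/def2-TZVP and 51.8 kcal/mol at ωB97M-V/def2-TZVP. I measure each of three entries against the method that made the geometries. The first comparison is this one: set against B3LYP-D3(BJ)/def2-SVP, M06-2X/6-311+G(d,p)//B3LYP-D3(BJ)/def2-SVP raises the barrier, counted from the reactant at its lowest located minimum, by 6.3 kcal/mol, both in electronic energy in the gas phase. I move to the second: set against B3LYP-D3(BJ)/def2-SVP, ωB97X-D/def2-SVP//B3LYP-D3(BJ)/def2-SVP raises the barrier, counted from the reactant at its lowest located minimum, by 11.5 kcal/mol, both in electronic energy in the gas phase. I finish with the third: set against B3LYP-D3(BJ)/def2-SVP, ωB97X-D/def2-TZVP//B3LYP-D3(BJ)/def2-SVP raises the barrier, counted from the reactant at its lowest located minimum, by 8.0 kcal/mol, both in electronic energy in the gas phase.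

That leaves the far end of the path, with the ring gone and dinitrogen released. The step shows a reaction energy of 26.9 kcal/mol in electronic energy between the minima at the two ends of the path at ωB97M-V/def2-TZVP//B3LYP-D3(BJ)/def2-SVP in the gas phase. The step also shows a reaction energy of 25.2 kcal/mol in electronic energy between the minima at the two ends of the path at B3LYP-D3(BJ)/def2-SVP in the gas phase.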